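`Clc1ccc([C:6]#[N+:5][S-:9])cc1.C[C:8](C=O)=[CH2:1]`

Two bonds have to be made, C6-C1 and S9-C8, in the reaction `Clc1ccc([C:6]#[N+:5][S-:9])cc1.C[C:8](C=O)=[CH2:1]>>C[C@@:8]1(C=O)[S:9][N:5]=[C:6](c2ccc(Cl)cc2)[CH2:1]1`. No atom pair loses its bond entirely: C6-N5 is drawn as a triple bond in the reactant `[S-][N+]#Cc1ccc(Cl)cc1` and as a double bond in the ring, and C1-C8 is drawn as a double bond in the reactant `C=C(C)C=O` and as a single bond in the ring. The step drawn here, read from left to right, is a 1,3-dipolar cycloaddition of a nitrile sulfide to an alkene.

In the nitrile sulfide, C6 carries the para-chlorophenyl group and is joined to N5, which bears a formal positive charge; N5 is joined in turn to S9, which bears a formal negative charge. In the alkene, C1 is the methylene end, and C8 carries a methyl group and a formyl group. The new bonds tie the two ends of the three-atom chain of C6, N5 and S9 to the two alkene carbons: C6 goes to the methylene end, S9 to the carbon with the two substituents. S9 and N5 stay bonded to each other. In the ring, C8 has four different neighbours: the methyl group, the formyl group, S9 and C1. The product `C[C@]1(C=O)CC(c2ccc(Cl)cc2)=NS1` holds a five-membered ring of one sulfur, one nitrogen and three carbons.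

In what follows, by bond order is meant the Wiberg bond order in the IAO basis, by charge the IAO charge. Energies are given in electronic energy at B3LYP-D3(BJ)/def2-SVP in the gas phase, unless something else is named, and a barrier is counted from the complex of the two partners. Three things are open. Where on the path does the transition state lie, and how high does it stand? How many stages does the path have? And at which points of the path is each new bond half changed?

The pairs to look at are C6 with C1 and S9 with C8, each with its distance and its bond order. At 24% of the stretch of the path in which the bonds change the electronic energy at B3LYP-D3(BJ)/def2-SVP in the gas phase is 11.4 kcal/mol above the complex of the two partners, with C6-C1 at 2.31 Å (bond order 0.22), S9-C8 at 2.92 Å (0.12).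

The next thing to locate is the crest of the energy profile. The transition state comes at 29% of the stretch of the path in which the bonds change, and judged by how far the bond changes have come, the transition state is early. The calculation gives the step a barrier in electronic energy above the complex of the two partners at B3LYP-D3(BJ)/def2-SVP in the gas phase that comes to 11.6 kcal/mol. Beside it stands a barrier in electronic energy above the complex of the two partners at ωB97M-V/def2-TZVP//B3LYP-D3(BJ)/def2-SVP in the gas phase that comes to 14.8 kcal/mol.

The question of the stages comes next, and the profile as a whole answers it. The path has a single stage.

What remains is the course of the two new bonds beyond the crest. C6-C1 is half changed at 41% of the stretch of the path in which the bonds change. S9-C8 is half changed at 57% of that stretch.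

The same two pairs of atoms are worth a look once more, further down the profile, with the five ring atoms now in view. At 74% of the stretch of the path in which the bonds change the electronic energy at B3LYP-D3(BJ)/def2-SVP in the gas phase is 13.0 kcal/mol below the complex of the two partners, with C6-C1 at 1.59 Å (bond order 0.92), S9-C8 at 2.45 Å (0.60). The point at 74% of that stretch is not the path's end: its energy stands 19.9 kcal/mol above the minimum at the product end of the path. The step has a -32.9 kcal/mol reaction energy in electronic energy between the minima at the two ends of the path at B3LYP-D3(BJ)/def2-SVP in the gas phase. With the geometries unchanged, a better level, ωB97M-V/def2-TZVP, gives this step a reaction energy of -43.2 kcal/mol.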